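On the ketene `CC(C)[C:5](C)=[C:2]=O`, C5 carries a methyl group and an isopropyl group, and its neighbour C2 carries no carbon substituent: it has C5 on one side and the ketene oxygen on the other, with a double bond to each. In acetaldehyde `C[CH:3]=[O:9]`, C3 carries a methyl group and one hydrogen, and O9 is the carbonyl oxygen, doubly bonded to C3 and bearing nothing else. Neither molecule holds a ring, and neither carries a formal charge. The step as drawn is `CC(C)[C:5](C)=[C:2]=O.C[CH:3]=[O:9]>>CC(C)[C@@:5]1(C)[C:2](=O)[O:9][C@H:3]1C`. As drawn, from left to right, this step is a [2+2] cycloaddition of a ketene with a carbonyl compound to a beta-lactone.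

Two atoms of each molecule react: C5 and C2 of the ketene, C3 and O9 of the aldehyde. The ketene oxygen, both methyl groups, the isopropyl group and the hydrogen on C3 stay on the atoms that carry them. Two bonds form, each joining an atom of the ketene to an atom of the aldehyde. C5-C3 is a new carbon-carbon bond, between the substituted end of the ketene and the carbonyl carbon of the aldehyde. C2-O9 is a new carbon-oxygen bond, between the middle carbon of the ketene and the aldehyde oxygen. C5-C2 drops to a single bond, and C3-O9 drops to a single bond. The product `CC(C)[C@@:5]1(C)[C:2](=O)[O:9][C@H:3]1C` holds a new four-membered ring of three carbons and one oxygen. In it, C2 is a carbonyl carbon bonded to the ring oxygen O9, and C5 and C3 are new stereocentres, each drawn with a defined configuration.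

The geometries come from B3LYP-D3(BJ)/def2-SVP; the barriers, electronic energies in the gas phase, count from the separated molecules. Between B3LYP/def2-SVP and B3LYP-D3(BJ)/def2-SVP this step's barrier moves by -7.1 kcal/mol: from 29.4 kcal/mol to 22.3 kcal/mol. The class's own record, 357 steps computed alike: a median move of -5.8 kcal/mol, eight of ten from -7.6 kcal/mol to -4.4 kcal/mol: this step lies inside that span. A next step of this class computed alike: its barrier at B3LYP/def2-SVP plus the class's median, give or take 1.8 kcal/mol, is what to expect at B3LYP-D3(BJ)/def2-SVP: it held in eight of ten or more of these steps. Tried on this step: 23.6 kcal/mol expected, 22.3 kcal/mol found at B3LYP-D3(BJ)/def2-SVP: off by 1.3 kcal/mol, inside the allowance.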